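Read from the drawing, `CS[C:7](=[S:2])[O:9][c:3]1ccc(Cl)cc1>>CS[C:7]([S:2][c:3]1ccc(Cl)cc1)=[O:9]` has three groups on C7: S2 by a double bond, a methylsulfanyl group by a single bond, and O9 by a single bond. O9 joins C7 to C3, a carbon of a benzene ring. C3 has two unsubstituted ring carbons beside it, and the chlorine stands para to C3. Reactant and product are isomers, and neither carries a formal charge.

The step drawn here, read from left to right, is a 1,3 shift of an aryl group from oxygen to sulfur in O-aryl thiono compounds.

Which atoms take part, and what happens at the aryl carbon? Four labelled atoms take part: C3, O9, C7 and S2. C3-O9 breaks and C3-S2 forms. C3 is the only ring atom whose neighbours change.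

What happens between C7 and the two atoms that flank it? In the same step, C7-S2 drops to a single bond and O9-C7 rises to a double bond.

What is new in the product? C7 is now the carbon of a carbonyl group, with O9 bearing C7 alone, and S2 is a bridge between C7 and C3.

The two barriers are taken from the reactant at its lowest located minimum; one level serves throughout, B3LYP-D3(BJ)/def2-SVP, for geometries and harmonic frequencies too; free energies are for an ideal gas at 1 atm, 298.15 K; in this class one molecule passes through the saddle point. Three terms lead from the electronic barrier to the free energy of activation: zero-point energy, thermal enthalpy, and minus the temperature times the entropy, each as a change.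

On this step a correction of -0.4 kcal/mol links the electronic barrier, 40.5 kcal/mol, to the barrier in free energy, 40.1 kcal/mol. A median correction of -1.1 kcal/mol comes from 253 counted steps of the class; the range -1.8 kcal/mol to -0.4 kcal/mol covers four of five; the step told here lies at the upper end of that range.

A margin of 0.7 kcal/mol around the electronic barrier less 1.1 kcal/mol took in at least four in five of these steps: keep it for a further step. Checked on this step itself: 39.4 kcal/mol from the rule, 40.1 kcal/mol from the calculation, a distance of 0.7 kcal/mol, inside the margin.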